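The connectivity stays the same on both sides of this step: every bond survives, and one drawing serves for start and end. The molecule is this: `c1(cc[c:2]([C:3]([NH:7][c:6]2n(-c3ccccc3)c(cn2)-c2ccc(cc2)OC)=[O:1])[cH:4]c1)F`. At its centre lies an imidazole ring. One ring nitrogen carries a phenyl group, and the ring carbon beside that nitrogen carries a para-methoxyphenyl group. C6 stands between the two ring nitrogens, and the second of these bears no substituent. Outside the ring, C6 is bonded to N7, and N7 holds H7 and the carbonyl carbon C3. C3 holds O1 and also C2, which belongs to a benzene ring with fluorine opposite C2. What happens here is a rotation about the bond from carbon to nitrogen of an N-aryl amide. The groups on the turning bond are few: O1 and C2 on the carbon end, H7 and C6 on the nitrogen end. The phenyl group on the ring nitrogen sits beside C6 and travels with it.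

The neural network potential OrbMol v2 gave both energies and geometries. The drawing leaves several matters open. Which group faces O1 at each end of the step? How do the two groups on N7 stand halfway? Does the axis stretch on the way over? Does N7 keep its shape? Do the neighbouring bonds stay still? What does the crossing cost? The potential imitates ωB97M-V/def2-TZVPD.

The two ends of the turn come first. C6 and H7 trade places: C6 is on the side of O1 in the first minimum, H7 in the second minimum. At the transition state both groups on N7 lean toward O1, one on each face of the carbonyl plane. Two torsion angles follow this passage. The torsion angle O1-C3-N7-H7 reads 72° at the transition state, against about -155° in the first minimum and about 0° in the second minimum. In the first minimum the torsion angle O1-C3-N7-C6 is about -5°, at the saddle point -56°, in the second minimum about -160°.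

The bonds at the centre come next. C3-N7 goes from 1.38 Å through 1.46 Å at the transition state to 1.38 Å. C3-O1 runs from 1.21 Å in the first minimum to 1.20 Å in the transition state and to 1.21 Å in the second minimum. The nitrogen itself takes part in the motion. The angle sum at N7 goes from 353° in the first minimum to about 335° in the transition structure and to 357° in the second minimum. Just one of the two ways over the top was computed. The neighbouring bonds join in as well. C6-N7 turns as well on the way. In the first minimum the twist about C3-C2 (zero when flat) is about 20°, at the transition state about 10°, in the second minimum about 30°.

The energies complete the account. Values are gas-phase electronic energy, counted from the first minimum, if nothing else is said. The crossing passes through a saddle point 13.0 kcal/mol above the start in electronic energy. The end lies 2.2 kcal/mol above the start in electronic energy. The second minimum then faces 10.8 kcal/mol in electronic energy for the reverse step. In free energy at 298 K the end lies at 2.1 kcal/mol against the start. The forward crossing carries a barrier of 12.8 kcal/mol in free energy at 298 K, low modes after Grimme. The path was followed from a single starting conformer.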